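The step is drawn as `C[c:8]1[c:5](O)[c:7](C)[nH][c:9]1O>>C[C:8]1=[C:5](O)[C:7]2(C)N[C:9]12O`. The steps of one class all share one pattern of changing bonds between the same elements; in this step a carbon-carbon bond forms, an aromatic carbon-carbon bond becomes a double bond, two aromatic carbon-carbon bonds become single bonds and two aromatic carbon-nitrogen bonds become single bonds; the members are steps that start from one molecule, taken from two public data sets and computed anew. Of a structure only the changing bonds, and which of them have an atom in common, decide on membership; 9 non-hydrogen atoms is the largest member's size.

The one bond to be made is C9-C7, and it joins the two ring carbons that flank the nitrogen. No bond is marked as breaking in the drawing: C9-C8 drops to a single bond, C5-C7 drops to a single bond, and C5-C8 rises to a double bond. The reactant is a pyrrole, a five-membered ring of one nitrogen and four carbons, with a hydrogen on the nitrogen and a substituent on every carbon. Going round from the nitrogen, C7 carries a methyl group, C5 a hydroxy group, C8 a methyl group and C9 a hydroxy group, and C9 is bonded back to the nitrogen. All four ring carbons are reacting atoms.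

The product is an isomer of the reactant with a bicyclic skeleton, in which C9-C7 is the edge shared by two new rings. One is a three-membered ring of C7, C9 and the nitrogen; the other is a four-membered carbon ring of C7, C5, C8 and C9. That four-membered ring holds the double bond C5-C8, with the hydroxy group on C5 and the methyl group on C8. C7 now has four single bonds, to its methyl group, the nitrogen, C5 and C9. C9 likewise has four, to its hydroxy group, the nitrogen, C8 and C7.

Both barriers count from the minimum at the reactant end of the path, at B3LYP-D3(BJ)/def2-SVP, with geometries and harmonic frequencies of that level, as an ideal gas at 298.15 K and 1 atm; in this class one molecule passes through the saddle point. A free energy of activation holds more than the electronic barrier: the changes in zero-point energy and thermal enthalpy, and the entropy change times minus the temperature. This step's barrier goes from 85.1 kcal/mol in electronic energy to 85.0 kcal/mol in free energy: by -0.1 kcal/mol. Among 58 steps of this class the correction runs from -2.8 kcal/mol to -0.9 kcal/mol in four cases of five, with -1.8 kcal/mol as its median; the step told here lies over that range. For a further step of the class: its electronic barrier less 1.8 kcal/mol, margin 1.0 kcal/mol: enough in at least four of five counted steps. Here: 85.1 kcal/mol less 1.8 kcal/mol leaves 83.3 kcal/mol, against 85.0 kcal/mol computed: 1.7 kcal/mol apart, outside the margin.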